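You asked how this step runs, and the answer starts with the groups next to the metal: `C[C@H]1C[C:3](=[O:4])[C@@H]2O[C@H]1OC2(C)C.[RuH:5]<-1<-2<-3<-4<-5<-6(<-[cH]7[cH]1[cH]5[cH]2[cH]3[cH]74)[N](CC[NH2:6]6)S(C)(=O)=O>>C[C@H]1C[C@@H:3]([OH:4])[C@@H]2O[C@H]1OC2(C)C.[Ru:5]<-1<-2<-3<-4<-56(<-[cH]7[cH]1[cH]5[cH]4[cH]3[cH]72)[NH:6]CC[N]6S(C)(=O)=O`. The ligands of Ru5 at the start include benzene and a mesylated ethylenediamine. Ru5 also carries the hydride H5, and N6, one nitrogen of that chelate, carries the proton H6. The other nitrogen holds the sulfonyl group and has no hydrogen of its own, leaving N6 as the one proton source on the metal side. The partner is a ketone, with C3 double-bonded to O4 in a six-membered ring that contains one oxygen and shares atoms with a five-membered ring holding two oxygens and a carbon with two methyl groups. That bicyclic acetal frame and its methyl groups stay as drawn from start to end, and the action is confined to the named atoms. The step is the reduction of a carbonyl group by a ruthenium hydride and the amine bound beside it. In the drawing C3-H5 and O4-H6 form while Ru5-H5 and N6-H6 break. The source of energies and structures is OrbMol v2, a neural network potential. The drawing leaves several things open. Do the two molecules stay apart or sit together? Does H5 cross alone, or does H6 travel with it? How far has each hydrogen gone at the top of the path? Take them in turn. At the start and at the end the two molecules lie together as a single complex. This is one step of the cycle, from a complex treated as already formed. No bond lengths are given for the start and the end, as too few were checked. Now go to the top of the path. The hydride still bridges metal and carbon at the transition state, nearer to carbon, while the proton is on the move. At the transition state C3-H5 comes to 1.22 Å, and Ru5-H5 is 1.85 Å at the saddle. At the saddle point O4-H6 is 1.27 Å, and N6-H6 comes to 1.22 Å in the transition state. O4-C3 is 1.33 Å at the saddle point, and Ru5-N6 is 2.08 Å in the transition structure. The angle Ru5-H5-C3 measures 153° in the transition structure, and at the transition state the angle N6-H6-O4 comes to 167°. Read together, the atoms Ru5, H5, C3, O4, H6 and N6 form one six-membered loop at this point. The path runs through to the alcohol, and it is less sure that no ion pair, with the hydride alone moved, lies on the way behind a saddle point of its own. OrbMol v2 was fitted to ωB97M-V/def2-TZVPD, and a small network trained at this level on similar steps corrected its electronic energies. How steep is the way up, and where does it end? The zero is the starting form, in gas-phase electronic energy. The step needs a climb of 15.4 kcal/mol to the saddle point. The start is one located arrangement of the partners, in one conformer, which need not be the lowest. Counted from the start, the final form is 5.3 kcal/mol higher. Zero-point energy is missing from the electronic energies, and a hydrogen moves in this step.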